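The reaction as drawn is `c1cc(cnc1)-c1scc(n1)C(=O)N[C:1](C(=O)N1[C@H](C(OC)=O)CCC1)=[CH2:5].[C:9](C)(C)C>>C1CCN([C@@H]1C(OC)=O)C([C:1]([CH2:5][C:9](C)(C)C)NC(c1csc(-c2cnccc2)n1)=O)=O`. The reacting carbons are C1, C5 and C9. C5 is a methylene carbon, bonded to two hydrogens and double-bonded to C1. C1 bears two groups besides C5: an amide nitrogen with one hydrogen on it, and an amide carbonyl group. The nitrogen on C1 is acylated by a carbonyl group on a thiazole ring, and that ring carries a pyridine ring. The nitrogen of the other amide lies in a five-membered ring that also bears a methyl ester group. C9 is the radical centre of the tert-butyl radical and bears three methyl groups. In kind, the step is an attack of a carbon radical on the methylene carbon of an alkene that bears a carbonyl group. One bond forms, C5-C9, and C5-C1 falls to a single bond. In the product, C1 carries the unpaired electron and keeps both of its groups.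

How far apart do C5 and C9 stand at the transition state, and what does C5-C1 look like there? The optimised structures give C5-C9 measuring 2.40 Å in the transition structure and a C5-C9 distance of 1.56 Å at the product end of the path. For C5-C1 they show a C5-C1 length of 1.33 Å at the reactant end of the path, a C5-C1 distance of 1.35 Å in the transition state and a C5-C1 distance of 1.49 Å at the product end.

How large is the barrier, and what is the energy of the step overall? Here the measure is gas-phase free energy (low modes treated after Grimme, 1 atm and 298 K), from the two partners' complex. The origin of both energies and geometries is a neural network potential, OrbMol v2. The calculation finds a barrier of 6.2 kcal/mol. For the step as a whole, the computed value is a reaction energy of -21.9 kcal/mol between the minima at either end. The start is one located arrangement of the partners, in one conformer, which need not be the lowest. The potential was trained to match ωB97M-V with def2-TZVPD.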